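`[BH3-:1][NH3+:7].C/[CH:8]=[N:5]/C>>[BH2:1][NH2:7].C[CH2:8][NH:5]C`

`[BH3-:1][NH3+:7].Cc1ccc(/[CH:8]=[N:5]/C)cc1>>[BH2:1][NH2:7].Cc1ccc([CH2:8][NH:5]C)cc1`

As drawn, from left to right, either reaction is a transfer of two hydrogens from an amine borane to an imine.

Same in both, the methyl member and the 4-methylphenyl member: the amine borane, `[BH3-:1][NH3+:7]`, with B1 bonded to N7, formal minus on B1, formal plus on N7. H1 is one of the three hydrogens on B1, and H7 is one of the three on N7. Also the same: the imine core, with C8 double-bonded to N5, a methyl group on N5 and one hydrogen on C8.

Bond changes, identical for both members: H7-N7 breaks and H7-N5 forms, B1-H1 breaks and H1-C8 forms. C8-N5 drops to a single bond.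

Now the one change. The group on C8 is a methyl group in the methyl member and a 4-methylphenyl group in the 4-methylphenyl member: a benzene ring bonded to C8 through one ring carbon, with a methyl group at the para position. So the varied group stands directly on a reacting atom, one that gains a bond.

Products: both members give `[BH2:1][NH2:7]`, where B1 and N7 keep two hydrogens each. The organic product is a secondary amine, `CCNC` for the methyl member and `CNCc1ccc(C)cc1` for the 4-methylphenyl member.

Every barrier below is an electronic energy in the gas phase; gaps of 1.0 kcal/mol or less are left uncalled; a barrier means, for both members, the height above the separated molecules; one set of geometries, from B3LYP-D3(BJ)/def2-SVP, serves both levels.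

The methyl member's barrier stands at 5.2 kcal/mol and the 4-methylphenyl member's at 7.0 kcal/mol at B3LYP-D3(BJ)/def2-SVP, a gap of 1.8 kcal/mol with the methyl member as the lower.

At ωB97M-V/def2-TZVP the calculation gives 12.7 kcal/mol for the methyl member and 14.0 kcal/mol for the 4-methylphenyl member, a gap of 1.3 kcal/mol with the methyl member as the lower.

Set against B3LYP-D3(BJ)/def2-SVP, ωB97M-V/def2-TZVP moves the methyl member's barrier by +7.5 kcal/mol and the 4-methylphenyl member's by +7.0 kcal/mol; the 4-methylphenyl member's barrier less the methyl member's makes a gap of +1.8 kcal/mol before the change and of +1.3 kcal/mol after, a move of 0.5 kcal/mol.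

Taking the counted pairs of the class together, 77 pairs of 79 reactions, a gap moves by 0.5 kcal/mol in the median where a barrier moves by 7.5 kcal/mol (sizes alone), and by 1.2 kcal/mol or less in eight pairs of ten; 45 of the pairs have a gap that is called at B3LYP-D3(BJ)/def2-SVP: at ωB97M-V/def2-TZVP the order is kept in 35 of these, turned round in none and too close to call in 10; this pair is one of those counted.

When a further pair of the class is taken up, the gap at B3LYP-D3(BJ)/def2-SVP carries over to ωB97M-V/def2-TZVP as it is, within 1.2 kcal/mol in eight cases of ten; against a gap's 0.5 kcal/mol, a barrier's own median move is 7.5 kcal/mol: twice as much or more; how true either level is lies outside these numbers.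

Here the gap moves by 0.5 kcal/mol and so lies within the 1.2 kcal/mol that eight of ten keep; the pair's order holds: the methyl member has the lower barrier at B3LYP-D3(BJ)/def2-SVP and at ωB97M-V/def2-TZVP.

How often such an estimate holds was counted on some computed cases of the class; for further cases it may hold less often.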